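On seeing the structures, the forecaster thought of a carbene insertion into a carbon-hydrogen bond, run backwards. What has to be known before that thought can be weighed? To begin with, what the drawing itself says. The reactant `C[O:9][C@@H:8]1[C@@H]2CC[C@@H:3]21` holds C8 in a three-membered ring with C3 and the other ring-fusion carbon, and C8 also carries the methoxy oxygen O9 and the hydrogen H8. In the product `C[O+:9]=[C-:8]C1CC[CH2:3]1` the three-membered ring is gone, a four-membered ring remains, and C8 is drawn with a formal negative charge next to a positively charged O9. Three bonds have to change: C8-C3 breaks, C8-H8 breaks, and C3-H8 forms. The three reacting atoms make a ring of three at the transition state.

From there the forecaster reasoned that two bonds given up for one new bond should cost a good deal of energy. It reasoned that opening the small ring would pay back part of that cost, and that the methoxy oxygen would steady the two-bonded C8. The forecaster expected the return of the carbene into the neighbouring carbon-hydrogen bond to need only a small climb. The forward barrier should therefore lie only somewhat above the energy of the product, in the forecaster's view. The forecaster argued that a step costing this much energy should have a product-like transition state. It expected the ring bond from C8 to C3 to be largely severed there. It expected H8 to be past the midpoint of its transfer, and its bond to C8 should be stretched but still present.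

What does the geometry look like where the path begins? The calculation gives C8-C3 measuring 1.50 Å at the reactant end of the path and C8-H8 measuring 1.10 Å. How long are the three bonds at the saddle point? There the calculation finds C3-H8 at 1.38 Å and C8-H8 at 1.31 Å and C8-C3 at 1.92 Å at the transition state. Which motion carries the molecule over the top? The saddle point has a single imaginary frequency of 1273i cm-1, and within that mode C3-H8 makes up 58% of the stretching of the three forming and breaking bonds in the imaginary mode, while C8-C3 makes up 1% of the stretching of the three forming and breaking bonds in the imaginary mode.

Lengths alone do not tell how far a bond has gone, so a second yardstick is needed, and it has to be named: the charges are IAO charges and the bond orders are of Wiberg's kind, in the IAO basis, at B3LYP-D3(BJ)/def2-SVP. By that yardstick the calculation gives a bond order of 0.51 for C8-C3 at the transition state and a bond order of 0.53 for C8-H8. For the new bond it gives a bond order of 0.39 for C3-H8. H8 is thus still nearer and more strongly bonded to C8 than to C3, so the guess that it would be past the midpoint of its transfer does not hold. Averaged over the set, the three forming and breaking bonds have made 44% of their change in bond order on average. How evenly do they move? The calculation gives a synchronicity of 0.94 at the transition state, and along the path the bonds change in one stage. Does the oxygen take part yet? The calculation gives a bond order of 1.13 for O9-C8 at the transition state. Charge on the carbon that is left with two bonds is the next thing to ask about: the calculation gives 0.07 e on C8 at the reactant end of the path and then -0.08 e on C8 at the transition state.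

Only now does the question of height come up, and it needs a convention: unless something else is named, an energy here is an electronic energy at ωB97M-V/def2-TZVP on geometries from B3LYP-D3(BJ)/def2-SVP in the gas phase, and a barrier is counted from the minimum at the reactant end of the path. The calculation gives a reaction energy of 31.3 kcal/mol in electronic energy between the minima at the two ends of the path at ωB97M-V/def2-TZVP//B3LYP-D3(BJ)/def2-SVP in the gas phase. For the climb itself it gives a 59.2 kcal/mol barrier in electronic energy above the minimum at the reactant end of the path at ωB97M-V/def2-TZVP//B3LYP-D3(BJ)/def2-SVP in the gas phase.

With these numbers in hand, each guess can be taken in turn. On the bond from C8 to the moving hydrogen: the blind forecast of 1.40 Å for C8-H8 at the transition state came out 0.09 Å too long, which counts as a hit. On the ring bond: the forecast of 2.25 Å for C8-C3 came out 0.33 Å too long. On the look of the saddle point: the blind forecast that the transition state would be late does not hold: this is a central transition state. On the height: the blind forecast of 42.0 kcal/mol for the barrier in electronic energy above the minimum at the reactant end of the path at ωB97M-V/def2-TZVP//B3LYP-D3(BJ)/def2-SVP in the gas phase came out 17.2 kcal/mol too low.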